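Read as drawn, the reaction `C1CC1[N+:1](=[CH2:9])[O-:6].C[N:2]=[CH2:4]>>C[N:2]1[CH2:9][N:1](C2CC2)[O:6][CH2:4]1` places a cyclopropyl group on N1 of the nitrone and a methyl group on N2 of the imine, while the two carbon atoms that react, C9 and C4, are each an unsubstituted methylene end. As drawn, from left to right, this step is a 1,3-dipolar cycloaddition of a nitrone to an imine.

The nitrone `[CH2:9]=[N+:1]([O-:6])C1CC1` brings three reacting atoms in a row: C9, N1 and O6. C9 is doubly bonded to N1. N1 carries the formal positive charge and the cyclopropyl group, and O6 is bonded to N1 alone and carries the formal negative charge. The cyclopropyl group is attached through one carbon of its three-membered ring, and none of its bonds stands among those that change. The imine `[CH2:4]=[N:2]C` brings two reacting atoms: N2, which bears the methyl group, and C4, which is doubly bonded to N2. Neither atom carries a formal charge.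

Two bonds form, both between the two molecules. C9-N2 joins the methylene end of the nitrone to the imine nitrogen, and O6-C4 joins the nitrone oxygen to the imine carbon. C9-N1 drops to a single bond, and N2-C4 drops to a single bond. N1-O6 is drawn as a single bond on both sides of the arrow. At the saddle point the reacting atoms form a ring of five atoms, and the transition state is endo.

The product `C[N:2]1[CH2:4][O:6][N:1](C2CC2)[CH2:9]1` has a new five-membered ring of two nitrogens, one oxygen and two carbons, and it carries no formal charges. C9 now stands between N1 and N2, and C4 between O6 and N2, while N1 keeps the cyclopropyl group and N2 the methyl group.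

The geometries come from B3LYP-D3(BJ)/def2-SVP; the barriers, electronic energies in the gas phase, count from the separated molecules. At B3LYP-D3(BJ)/def2-SVP this step's barrier is 6.7 kcal/mol, at B3LYP-D3(BJ)/def2-TZVP 10.8 kcal/mol: a move by +4.1 kcal/mol. That move has a median of +5.0 kcal/mol in its class (47 steps computed alike) and runs from +4.0 kcal/mol to +6.0 kcal/mol in eight of ten: this step lies inside that span. What to allow for on a next step of this class computed alike: 1.0 kcal/mol around the barrier at B3LYP-D3(BJ)/def2-SVP with the class's median added, as in eight of ten or more of these steps. For this step too the sum came within the allowance: 11.7 kcal/mol, 0.9 kcal/mol from its barrier at B3LYP-D3(BJ)/def2-TZVP; with nothing added the two barriers lie 4.1 kcal/mol apart; this step is itself among the 47 steps counted.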